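`c1cc([C+]([CH:1]=[CH2:9])[CH:5]=[CH2:4])co1>>c1cc(C2=[CH:5][CH2:4][CH2:9][CH+:1]2)co1`

`FC(F)[C+]([CH:1]=[CH2:9])[CH:5]=[CH2:4]>>FC(F)C1=[CH:5][CH2:4][CH2:9][CH+:1]1`

Taken from left to right as drawn, each of the two reactions is a 4 pi electrocyclic ring closure of a pentadienyl cation.

The 3-furyl member and the difluoromethyl member share one carbon skeleton on the left-hand side: a central carbon, bearing the formal positive charge, is bonded to C1 and to C5, with C1 doubly bonded to the methylene end C9 and C5 doubly bonded to the methylene end C4. The right-hand side of each reaction is a ring of five carbons, again with a formal positive charge. In that ring, C9-C4 forms, a new bond that joins the two methylene ends. C9-C1 drops to a single bond, and C5-C4 drops to a single bond. The central carbon is doubly bonded to C5 on the right-hand side, and the formal positive charge stands on C1. The one group that is changed is the substituent on the central carbon: a furan ring bonded through one of its ring carbons in the 3-furyl member, and a carbon bearing two fluorines and one hydrogen in the difluoromethyl member. On both sides, this group sits on the central carbon, an atom whose bond to C5 changes, and next to C1 and C5. C9 and C4 stand two bonds from the central carbon.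

For both members the reaction energy is taken between the reactant and the product, each at its lowest located minimum, right-hand side less left-hand side; what is compared throughout is the reaction energy at B3LYP-D3(BJ)/def2-SVP in the gas phase; which member has the lower, that is the more negative, reaction energy is said only for differences above 1.0 kcal/mol; the same structures, optimised at B3LYP-D3(BJ)/def2-SVP, are used for both kinds of energy, and the harmonic frequencies come from that level; the zero-point-corrected energy of a molecule is its electronic energy together with what its harmonic vibrations hold at absolute zero.

For the reaction energy in electronic energy the calculation returns -7.4 kcal/mol for the 3-furyl member and -22.7 kcal/mol for the difluoromethyl member; the difference comes to 15.3 kcal/mol, and the lower value belongs to the difluoromethyl member.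

Taken in the zero-point-corrected energy, the reaction energy is -7.1 kcal/mol in the 3-furyl member's case and -22.2 kcal/mol in the difluoromethyl member's, so that the difluoromethyl member lies 15.1 kcal/mol lower.

The difference, the difluoromethyl member's reaction energy less the 3-furyl member's, is itself a reaction energy: that of a formal exchange, the difluoromethyl member's reaction run forwards and the 3-furyl member's run backwards.

Between electronic energy and the zero-point-corrected energy the shifts in reaction energy are +0.3 kcal/mol for the 3-furyl member, +0.5 kcal/mol for the difluoromethyl member; the difference was -15.3 kcal/mol and becomes -15.1 kcal/mol: a change of 0.2 kcal/mol.

Within the class (46 counted pairs from 33 reactions), signs aside, the median is 0.6 kcal/mol for a reaction energy's shift and 0.3 kcal/mol for a difference's change, and 0.4 kcal/mol bounds the change in eight pairs out of ten; ranking is possible in electronic energy for 44 pairs: in the zero-point-corrected energy the ranking comes out the same in 44, opposite in none, too close to call in none; this pair was itself counted for the class.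

For one more pair from the class, carry the difference in electronic energy over unchanged; eight times out of ten the difference in the zero-point-corrected energy lies within 0.4 kcal/mol of that; the lower member stays the lower in 44 of 44 pairs that can be ranked; one reaction energy alone shifts by 0.6 kcal/mol in the median, at least double the 0.3 kcal/mol of a difference; the 0.4 kcal/mol reflects how the differences scatter, not how accurate the harmonic treatment is.

This pair's own difference changes by 0.2 kcal/mol between the two settings, within the rule's 0.4 kcal/mol; the ranking is the same both times: the difluoromethyl member lies lower in electronic energy and in the zero-point-corrected energy.

How often such an estimate holds was counted on some computed cases of the class; for further cases it may hold less often.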